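What a forecaster had for this step was the drawing: the structures, the bonds that change, the level and the medium. What it lacked was any number of the calculation, whether energy, distance or charge. The step as drawn is `[CH2:6]=[O+:1][O-:4].O=C/[CH:8]=[CH:3]/c1ccco1>>O=C[C@@H:8]1[O:4][O:1][CH2:6][C@H:3]1c1ccco1`. The step drawn here, read from left to right, is a 1,3-dipolar cycloaddition of a carbonyl oxide to an alkene. Partner A is `[CH2:6]=[O+:1][O-:4]`, which bears O1, O4 and C6, and partner B is `O=C/[CH:8]=[CH:3]/c1ccco1`, which bears C3 and C8. In partner A, C6 is joined to O1 and O1 to O4, with a formal positive charge on O1 and a formal negative charge on O4. In partner B, the double bond C3-C8 carries a furan ring on C3 and a formyl group on C8. Two bonds form, C6-C3 and O4-C8. C6-O1 and C3-C8 each drop to a single bond. The drawn product, `O=C[C@@H:8]1[O:4][O:1][CH2:6][C@H:3]1c1ccco1`, holds a five-membered ring with two adjacent oxygen atoms. That ring runs C8, O4, O1, C6, C3 and back to C8. The transition state treated here is the endo one, with the formyl group s-cis to the double bond C3-C8.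

The forecaster reasoned that partner A would be strongly polarized, with an electron-poor C6 and an electron-rich O4. It reasoned that the furan ring should push electron density toward C3 and that the formyl group should pull density from C8, and so mistook C3 for the more electron-rich end of the alkene, which in this enal is C8. From that premise the forecaster concluded that C3 should pair best with C6. It expected C6-C3 to be the shorter of the two forming bonds at the transition state. The forecaster judged that the polarization of the dipole should outweigh the price paid by the furan ring as C3 loses conjugation. Since two new bonds would form from a weak pi bond and a dipole, the forecaster expected a strongly exothermic step. It concluded that the transition state should be early, with both forming bonds long. It expected the barrier to include the loss of translational and rotational freedom, mistakenly counting in the enthalpy a cost that is entropic.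

The geometry of the saddle point comes next. The optimised transition state has a C6-C3 distance of 2.34 Å at the transition state. The forecast of 2.15 Å for C6-C3 was 0.19 Å too short. For the other forming bond, the same structure shows an O4-C8 distance of 2.33 Å. The forecast of 2.35 Å for O4-C8 was 0.02 Å too long, which counts as a hit. The path ends with a C6-C3 distance of 1.56 Å at the product end of the path and an O4-C8 distance of 1.42 Å.

Energies enter at this point. What follows is enthalpy at ωB97M-V/def2-TZVP on geometries from B3LYP-D3(BJ)/def2-SVP in the gas phase wherever nothing else is named, with each barrier counted from the separated molecules. Reaching the transition state costs each partner a change of shape: the electronic distortion energy of partner A at B3LYP-D3(BJ)/def2-SVP in the gas phase, 4.8 kcal/mol, and that of partner B, 4.2 kcal/mol, are about the same. The same structure holds an electronic interaction energy of -15.3 kcal/mol between the two distorted partners at the transition state at B3LYP-D3(BJ)/def2-SVP in the gas phase. The frontier orbitals of the two partners belong beside these figures. The gap from the HOMO of partner A to the LUMO of partner B at B3LYP-D3(BJ)/def2-SVP, 4.4 eV, is larger than the gap from the HOMO of partner B to the LUMO of partner A at B3LYP-D3(BJ)/def2-SVP, 3.8 eV. For the step as a whole, the calculation arrives at a reaction energy of -60.2 kcal/mol in enthalpy between the separate, relaxed molecules of the two sides at ωB97M-V/def2-TZVP//B3LYP-D3(BJ)/def2-SVP in the gas phase. The saddle point itself is reached over a 1.9 kcal/mol barrier in enthalpy above the complex of the two partners at ωB97M-V/def2-TZVP//B3LYP-D3(BJ)/def2-SVP in the gas phase. Next comes a -2.4 kcal/mol barrier in enthalpy above the separated molecules at ωB97M-V/def2-TZVP//B3LYP-D3(BJ)/def2-SVP in the gas phase. The blind forecast of 7.0 kcal/mol for the barrier in enthalpy above the separated molecules at ωB97M-V/def2-TZVP//B3LYP-D3(BJ)/def2-SVP in the gas phase was 9.4 kcal/mol too high. Counted from the separated molecules this barrier is negative: the two first bind to a complex 4.3 kcal/mol below them, and the saddle point still lies below where they started.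

The remaining question is how far the bonds have changed at the transition state. The charges are IAO charges and the bond orders are of Wiberg's kind, in the IAO basis, at B3LYP-D3(BJ)/def2-SVP. The forming bonds stand at a C6-C3 bond order of 0.25 at the transition state and an O4-C8 bond order of 0.19. The two bonds drawn double in the partners have a C6-O1 bond order of 1.41 and a C3-C8 bond order of 1.52. Partner by partner, the saddle point carries a net charge of 0.00 e on partner A at the transition state and a net charge of 0.00 e on partner B at the transition state. Along the path, the atoms of the oxygen-carbon contact start with O4 with a charge of -0.41 e at the reactant end of the path and C8 with a charge of -0.17 e. At the saddle point they stand at O4 with a charge of -0.37 e at the transition state and C8 with a charge of -0.12 e. C6-C3 has covered 21% of the way to its product bond order, and O4-C8 has covered 16% of the way to its product bond order. On average the two forming bonds stand at 18% of their change in bond order. The optimised structure is assigned a synchronicity of 0.86 at the transition state. The blind forecast that the transition state would be early holds: the transition state is early.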